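Let us begin with what the forecaster could see, and what stayed hidden. It saw the two drawn molecules, the list of bonds that change, the method and the medium, and the questions put to it. It saw no number of the calculation. We put the whole reaction on the board: `C=CC[N+:3](=[CH2:2])[O-:7].CNC(=O)[CH:9]=[CH2:8]>>C=CC[N:3]1[CH2:2][CH2:8][C@@H:9](C(=O)NC)[O:7]1`. To fix the names, partner A is `C=CC[N+:3](=[CH2:2])[O-:7]`, which bears C2, N3 and O7, and partner B is `[CH2:8]=[CH:9]C(=O)NC`, which bears C8 and C9.

What do the drawings alone tell us? In partner A the nitrogen N3 carries a formal positive charge and O7 a formal negative one, C2 is a methylene end drawn with a double bond to N3, and an allyl group hangs on N3. In partner B the methylene end C8 is drawn with a double bond to C9, and C9 carries the methylamide group. In the product, C2-C8 is a new bond and O7-C9 is a new bond, so a ring of five atoms closes, with C9 standing next to O7. C2-N3 drops to a single bond, and C8-C9 drops to a single bond.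

Now the forecast. The forecaster reasoned that the amide carbonyl pulls density away from C8. It mistook C2 for the nucleophilic end of partner A (in a nitrone that end is the oxygen), so it expected the contact between C2 and C8 to be the tighter of the two at the saddle point. The forecaster argued that the amide group on C9 could steady whatever character develops there, and it expected the carbon-oxygen distance to be the longer one on that ground. For the energy, the forecaster judged partner A a reactive species and partner B a moderately activated one. The climb from the complex should therefore be moderate, it thought, once the cost of organising the two partners is counted. As to the look of the saddle point, the forecaster expected the making of the bonds to stand about midway.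

We turn to the calculation and take the geometry before anything else. The reacting atoms form a ring of five atoms at the saddle point, in the exo arrangement, with the amide carbonyl s-cis to the C8-C9 double bond, and the optimised structure vibrates with a single imaginary frequency of 399i cm-1. We find C2-C8 measuring 2.06 Å at the transition state. On this carbon-carbon distance, the forecast of 2.16 Å for C2-C8 is 0.10 Å longer than the calculated value and counts as a hit. Across the ring the same structure has O7-C9 measuring 2.24 Å. The forecast of 2.31 Å for O7-C9 is 0.07 Å longer than the calculated value and counts as a hit. For scale, we write beside them C2-C8 measuring 1.53 Å at the product end of the path and O7-C9 measuring 1.44 Å.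

Next we ask how high the saddle point lies. A word on conventions before any energy goes on the board: barriers are counted from the complex of the two partners; unless something else is named they are given in free energy (low modes after Grimme, 1 M), in the gas phase, at ωB97M-V/def2-TZVP//B3LYP-D3(BJ)/def2-SVP. We look across the methods on one and the same geometry: with the saddle point and the minima on both sides kept as optimised at B3LYP-D3(BJ)/def2-SVP, the barrier in free energy (low modes after Grimme, 1 M) above the complex of the two partners in the gas phase comes to 12.4 kcal/mol at B3LYP-D3(BJ)/def2-SVP, 11.7 kcal/mol at B3LYP-D3(BJ)/6-31G(d), 15.3 kcal/mol at ωB97X-D/6-311+G(d,p), 13.7 kcal/mol at ωB97X-D/def2-SVP and 16.0 kcal/mol at ωB97M-V/def2-TZVP. For the height of the climb, then, the blind forecast of 20.5 kcal/mol for the barrier in free energy (low modes after Grimme, 1 M) above the complex of the two partners at ωB97M-V/def2-TZVP//B3LYP-D3(BJ)/def2-SVP in the gas phase lies 4.5 kcal/mol over the calculated value.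

What remains is the question of where on the way from reactants to product this saddle point stands. For that we need bond orders, and here charges are IAO charges and bond orders are Wiberg bond orders in the IAO basis, at B3LYP-D3(BJ)/def2-SVP. For the carbon-carbon contact, C2-C8 has covered 45% of the way to its product bond order at the transition state. For the carbon-oxygen contact, O7-C9 has covered 30% of the way to its product bond order. Over the pair of them, on average the two forming bonds stand at 38% of their change in bond order. As for the position of the saddle point, the blind forecast that the transition state would be central does not hold: the transition state is early.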